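A: On seeing `N[C:5](C[N:4]=[O:6])=[O:9]` drawn next to `N[C:5]12C[N:4]1[O:6][O:9]2`, the forecaster thought of a four-centre closure between the nitroso group and the amide carbonyl group.

B: What do the structures themselves demand?

A: Two new bonds. C5-N4 forms, and O6-O9 forms. C5 and N4 are already joined through the methylene carbon, so the new carbon-nitrogen bond closes a three-membered ring. The new oxygen-oxygen bond closes a four-membered ring that shares C5 and N4 with it. The reacting atoms C5, N4, O6 and O9 make a ring of four atoms at the transition state.

B: And how did the reasoning go from there to a barrier?

A: The forecaster reasoned that donation from the amino nitrogen would make C5 reluctant to accept N4, and that giving up this amide conjugation would cost energy. It reasoned that the nitroso nitrogen would have to give up its double bond to O6 and pyramidalise inside a small ring. The forecaster held that the oxygen-oxygen bond would be weak, and that it would pay back little. The forecaster argued that a suprafacial four-centre closure of two pi bonds should be orbitally disfavoured. A costly climb was expected on all these counts.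

B: Where on the path did it place the saddle point?

A: The forecaster expected the product to lie high above the reactant. The transition state should then look like the product, with both new bonds already developed.

B: And the two distances?

A: The forecaster pictured C5-N4 as somewhat stretched beyond its final value. It thought that O6-O9 would be the weaker interaction, so that this contact should still be the longer of the two at the saddle point.

B: Now the geometry of the calculation. What does the saddle point look like?

A: The calculation gives lengths of 1.78 Å for C5-N4 and 1.54 Å for O6-O9 at the transition state. At the far end it gives C5-N4 at 1.52 Å at the product end of the path and O6-O9 at 1.48 Å. The saddle point has a single imaginary frequency of 525i cm-1, and the path has a single stage.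

B: How is that motion divided between the two bonds?

A: In the calculation C5-N4 makes up 56% of the stretching of the two forming bonds in the imaginary mode, and O6-O9 makes up 44% of the stretching of the two forming bonds in the imaginary mode.

B: Bond orders need a definition.

A: Here the charges are IAO charges and the bond orders are of Wiberg's kind, in the IAO basis. By that measure the bond order of O6-O9 at the transition state, 0.84, is larger than that of C5-N4, 0.54. The calculation also finds that the two forming bonds have made 76% of their change in bond order on average at the transition state. The two former double bonds show a bond order of 1.05 for C5-O9 and a bond order of 1.05 for N4-O6.

B: Does charge move among the four atoms?

A: For the nitrogen the calculation gives 0.07 e on N4 at the reactant end of the path and -0.24 e on N4 at the transition state. For the carbonyl oxygen it gives -0.47 e on O9 at the reactant end of the path and -0.25 e on O9 at the transition state.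

B: Then the energies. What is the convention?

A: In what comes next, barriers are counted from the minimum at the reactant end of the path; unless something else is named they are given in electronic energy, in the gas phase, at B3LYP-D3(BJ)/def2-SVP. The calculation gives a barrier of 99.9 kcal/mol in electronic energy above the minimum at the reactant end of the path at B3LYP-D3(BJ)/def2-SVP in the gas phase. For the product it gives a reaction energy of 96.5 kcal/mol in electronic energy between the minima at the two ends of the path at B3LYP-D3(BJ)/def2-SVP in the gas phase.

B: What do the other functionals say?

A: According to the single points, on this one geometry the barrier in electronic energy above the minimum at the reactant end of the path in the gas phase comes to 99.2 kcal/mol at M06-2X/def2-TZVP, 97.5 kcal/mol at ωB97M-V/def2-TZVP and 99.9 kcal/mol at B3LYP-D3(BJ)/def2-SVP.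

B: Then the verdicts, one at a time. The position of the saddle point?

A: On that item, the blind forecast that the transition state would be late holds: the saddle point is late.

B: The carbon-nitrogen distance?

A: The blind forecast of 1.75 Å for C5-N4 at the transition state came out 0.03 Å too short, which counts as a hit.

B: The oxygen-oxygen distance?

A: The forecast of 1.85 Å for O6-O9 came out 0.31 Å too long.

B: And the height of the climb?

A: The blind forecast of 55.0 kcal/mol for the barrier in electronic energy above the minimum at the reactant end of the path at B3LYP-D3(BJ)/def2-SVP in the gas phase came out 44.9 kcal/mol too low.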